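Take the bonds to be made in `CC(=O)[N-:6]/[N+:1](C)=[N:5]/C.CCOC(=O)[C:9]#[CH:2]>>CCOC(=O)[C:9]1=[CH:2][N:6](C(C)=O)[N:1](C)[N:5]1C`: N5-C9 and N6-C2 are the two new ones, and no bond is lost outright. The rest of the bookkeeping sits in bonds that give up part of their order. N5-N1 is drawn double in the nitrogen compound and drops to a single bond in the product. C9-C2 is drawn triple and drops to a double bond. N1-N6 is drawn single on both sides of the arrow.

Now the two molecules, as a bench chemist reads them. The nitrogen compound `C/[N:5]=[N+:1](\C)[N-:6]C(C)=O` is an open chain of three nitrogens, running N5, N1, N6. N1, the middle one, carries a methyl group and the formal plus charge. N6, at one end, carries an acetyl group and the formal minus charge. N5, at the other end, carries a methyl group. The alkyne `[CH:2]#[C:9]C(=O)OCC` is an ethyl ester: C9 bears the ester group and C2 bears the one hydrogen.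

Each partner offers two different ends, so the pairing has to be read off the product `CCOC(=O)[C:9]1=[CH:2][N:6](C(C)=O)[N:1](C)[N:5]1C`. The ester-bearing C9 ends up on N5, the methyl nitrogen at the end of the chain, and the hydrogen-bearing C2 ends up on N6, the acetyl nitrogen. N1 stays in the middle with its methyl group. The product is a five-membered ring of three nitrogens and two carbons, with no formal charges left on it. As drawn, N1, N5 and N6 each carry three single bonds, and the ring holds one double bond, C9-C2. All of this happens in one reaction step.

Each number in a solvent rests on single points at the gas-phase geometries, in electronic energy at B3LYP-D3(BJ)/def2-SVP, and is set against the gas phase; the barrier is counted from the complex of the two partners; up to 0.5 kcal/mol counts as about the same. The calculation gives the step a barrier of 10.4 kcal/mol in the gas phase. At that saddle point the reacting atoms N5, N1, N6, C2 and C9 form a ring of five atoms. In the conductor-like model acetonitrile raises the barrier by 0.4 kcal/mol and toluene raises it by 0.2 kcal/mol: both count as about the same as in the gas phase. In SMD acetonitrile lowers the barrier by 0.8 kcal/mol and toluene lowers it by 0.8 kcal/mol. Between the conductor-like model and SMD the barrier differs most for acetonitrile: by 1.2 kcal/mol, SMD's being the lower. The charges are IAO charges. The labelled atoms are the three chain nitrogens N1, N5 and N6 and the two alkyne carbons C2 and C9, and at them N5-C9 and N6-C2 form, N5-N1 drops to a single bond and C9-C2 drops to a double bond, while N1-N6 is drawn single on both sides. The labelled atoms bear 0.20 e less charge, whatever its sign, at the transition state than at the reactant end of the path. Of every 100 steps computed alike whose labelled atoms bear over 0.10 e less charge, signs aside, at the transition state, acetonitrile in the conductor-like model lowers the barrier in 31, leaves it about the same in 36 and raises it in 33: this step is one of the 36 with about the same barrier; in SMD acetonitrile lowers this step's barrier.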